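`N#C[C:7]([CH:3]=[CH2:8])=[CH2:6].C1CC1[CH:2]=[S:1]`

The drawing places a cyano group on C7, an inner carbon of the diene, and a cyclopropyl group on C2, the thiocarbonyl carbon: `N#C[C:7]([CH:3]=[CH2:8])=[CH2:6].C1CC1[CH:2]=[S:1]>>N#C[C:7]1=[CH:3][CH2:8][S:1][C@H:2](C2CC2)[CH2:6]1`. As drawn, from left to right, this step is a hetero-Diels-Alder reaction of a diene with a thiocarbonyl compound. The diene `[CH2:8]=[CH:3][C:7](=[CH2:6])C#N` is an open chain of four carbons, with C6 and C8 as its two methylene ends and with C7 and C3 as its inner carbons; C3 bears one hydrogen. The thiocarbonyl compound `[S:1]=[CH:2]C1CC1` carries a carbon-sulfur double bond between C2 and S1, and C2 holds one hydrogen beside the cyclopropyl group. The methylene ends of the diene meet the two atoms of that double bond: C6-C2 forms and C8-S1 forms. C2-S1 drops to a single bond. C6-C7 drops to a single bond, C3-C8 drops to a single bond, and C7-C3 rises to a double bond. The product `N#C[C:7]1=[CH:3][CH2:8][S:1][C@H:2](C2CC2)[CH2:6]1` has a new six-membered ring with S1 between C8 and C2, and C2 is now a stereocentre bearing hydrogen and the cyclopropyl group. On geometries from B3LYP-D3(BJ)/def2-SVP throughout: electronic energies in the gas phase, with barriers from the separated molecules. Between B3LYP-D3(BJ)/def2-SVP and ωB97M-V/def2-TZVP this step's barrier moves by +6.5 kcal/mol: from 4.9 kcal/mol to 11.4 kcal/mol. In its class the 148 steps computed alike have a median move of +6.1 kcal/mol; eight of ten moves range from +3.9 kcal/mol to +7.2 kcal/mol: this step lies inside that span. The ωB97M-V/def2-TZVP barrier of a next step computed alike is estimated from its B3LYP-D3(BJ)/def2-SVP barrier by adding the class's median, and 2.2 kcal/mol is the allowance: it held in eight of ten or more of these steps. The bare distance between this step's two barriers is 6.5 kcal/mol; the median puts the sum at 11.0 kcal/mol, a distance of 0.4 kcal/mol: within the allowance. The 148 steps counted do not include this step.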